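The groups at the reacting atoms can be read from the reaction as drawn, `C/[C:1](=[CH:2]/[C:6](c1ccccc1F)=[O:9])[O:7][CH:5]=O>>C[C:1](/[CH:2]=[C:6](/c1ccccc1F)[O:9][CH:5]=O)=[O:7]`. In the reactant `C/[C:1](=[CH:2]/[C:6](=[O:9])c1ccccc1F)[O:7][CH:5]=O`, C1 bears a methyl group and the oxygen O7, and a double bond joins it to C2, which carries one hydrogen. C6, bonded to C2, bears an ortho-fluorophenyl group and is the carbon of the carbonyl group with O9. The fluorine stands on the ring carbon next to the one bonded to C6. O7 carries C5, a carbon that holds one hydrogen and a doubly bonded oxygen, and this makes C5 the carbon of a formyl group. Beside O7, those two atoms are the only partners of C5.

The step drawn here, read from left to right, is a 1,5-shift of an acyl group between the two oxygens of an enol ester of a 1,3-dicarbonyl compound.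

The acyl group in this case is the formyl group, and the atom that changes partners is C5. The chain it crosses runs through O7, C1, C2, C6 and O9, with one oxygen at each end. One bond forms and one breaks: O9-C5 forms, and O7-C5 breaks. Inside the chain, the drawn bonds change places. C1-O7 rises to a double bond, and C6-C2 rises to a double bond. O9-C6 drops to a single bond, and C2-C1 drops to a single bond.

The product `C[C:1](=[O:7])/[CH:2]=[C:6](\[O:9][CH:5]=O)c1ccccc1F` has the same atoms as the reactant, so the two are isomers. It is again an enol ester, now with O9 as its enol oxygen and O7 as its carbonyl oxygen. The substituents keep their carbons: the methyl group stays on C1, the ortho-fluorophenyl group stays on C6, and the hydrogen stays on C2. The unlabelled oxygen stays on C5 as well. Their roles are exchanged, however. In the reactant the methyl group stands on the carbon that holds the ester oxygen and the aryl group on the carbonyl carbon, whereas in the product the aryl group stands on the carbon that holds the ester oxygen and the methyl group on the carbonyl carbon.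

How far a bond has come means the share that it has made of its change in Wiberg bond order between the path's two ends; energies are electronic, at B3LYP-D3(BJ)/def2-SVP, in the gas phase, counted from the minimum at the reactant end of the path. This step's barrier is 10.4 kcal/mol and its reaction energy +0.1 kcal/mol. The saddle point in numbers: O9-C5 1.66 Å (bond order 0.54) and O7-C5 1.67 Å (bond order 0.54). At the saddle point the two forming and breaking bonds have come 51% of their way on the mean; its class, 73 steps computed alike, has a median of 50%, with eight of ten from 49% to 51%: this step lies at the upper edge of that span. Up to a reaction energy of +0.3 kcal/mol, their median, these steps make up the half with the lower reaction energies, with saddle points at a median of 50%; the other half at 51%: in this class the two halves do not part clearly; this step is of the half with the lower reaction energies. Its class beside two others computed alike, in the order of their median reaction energies; each gives that median and the median of how far the bonds have come at the saddle points: a 1,3-dipolar cycloaddition of an azomethine imine to an alkene, 120 steps: -37.5 kcal/mol, 31%; a retro-Diels-Alder loss of an alkene from a bicyclooctadiene to an arene, 43 steps: -10.3 kcal/mol, 50%; this step's class, 73 steps: +0.3 kcal/mol, 50%.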